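`CCC(=O)[C:8]1=[C:6](Cl)[CH2:3][N:9]=[N:2][CH2:4]1`

Look at one ring carbon, C8, and at what you can hang on it. Five groups are tried there: propanoyl in `CCC(=O)[C:8]1=[C:6](Cl)[CH2:3][N:9]=[N:2][CH2:4]1`, fluoro in `F[C:8]1=[C:6](Cl)[CH2:3][N:9]=[N:2][CH2:4]1`, nitro in `O=[N+]([O-])[C:8]1=[C:6](Cl)[CH2:3][N:9]=[N:2][CH2:4]1`, trimethylsilyl in `C[Si](C)(C)[C:8]1=[C:6](Cl)[CH2:3][N:9]=[N:2][CH2:4]1` and tert-butyl in `CC(C)(C)[C:8]1=[C:6](Cl)[CH2:3][N:9]=[N:2][CH2:4]1`. The rest of the molecule stays the same from member to member. Each reactant is drawn with a six-membered ring. Walk round it with me: C8 carries the varied group and is double-bonded to C6, C6 carries a chlorine atom, C3 is a methylene carbon, N9 and N2 are joined by a double bond, C4 is a second methylene carbon, and C4 is bonded back to C8.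

What happens to that ring? Write it out for the propanoyl member: `CCC(=O)[C:8]1=[C:6](Cl)[CH2:3][N:9]=[N:2][CH2:4]1>>CCC(=O)[C:8]([C:6](Cl)=[CH2:3])=[CH2:4].[N:9]#[N:2]`. Both nitrogen atoms leave as one molecule, `[N:9]#[N:2]`, and the carbon skeleton stays behind as an open chain, here `[CH2:3]=[C:6](Cl)[C:8](=[CH2:4])C(=O)CC`. Two bonds break: C3-N9 and C4-N2. The rest of the change you can read off the double bonds. C3-C6 rises to a double bond. C8-C4 rises to a double bond. C6-C8 drops to a single bond. N2-N9 ends as a triple bond. In the chain, C3 and C4 are terminal methylene carbons, C6 still holds its chlorine atom, and C8 still holds the varied group. The labels of the reacting atoms are the same in all five members.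

Now place the group relative to those changes. C8 is bonded directly to C4, one end of the breaking bond C4-N2. C8 is also bonded to C6, and C6 to C3, one end of the breaking bond C3-N9. So C8 stands one bond from C4 and two bonds from C3, and the group itself touches neither breaking bond.

How do the five sort as drawn? Go by the atom bonded to C8. In tert-butyl that atom is a carbon with three methyl groups, and in trimethylsilyl it is a silicon with three methyl groups, so these two pair up. In propanoyl it is a carbonyl carbon, and in nitro a nitrogen with a formal positive charge; each of these atoms has a double bond to oxygen, so they pair up as well. Fluoro stands alone: one fluorine atom on C8, with nothing behind it.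

You now have three open questions. How high is the barrier in each member? How evenly do the two breaking bonds change? Which other quantity changes from member to member along with the barrier?

One convention before any energy appears: the level is ωB97M-V/def2-TZVP//B3LYP-D3(BJ)/def2-SVP in the gas phase and the energies are given in electronic energy, unless something else is named; a barrier is counted from the reactant at its lowest located minimum.

How high is the barrier, then? Take the fluoro and nitro members side by side: the barrier in electronic energy above the reactant at its lowest located minimum at ωB97M-V/def2-TZVP//B3LYP-D3(BJ)/def2-SVP in the gas phase for the fluoro member, 12.7 kcal/mol, and that for the nitro member, 12.2 kcal/mol, are about the same. Now put the two groups with three methyl groups side by side: the barrier in electronic energy above the reactant at its lowest located minimum at ωB97M-V/def2-TZVP//B3LYP-D3(BJ)/def2-SVP in the gas phase for the trimethylsilyl member, 13.7 kcal/mol, and that for the tert-butyl member, 14.5 kcal/mol, are about the same. The remaining group on C8 gives a barrier of 14.9 kcal/mol in electronic energy above the reactant at its lowest located minimum at ωB97M-V/def2-TZVP//B3LYP-D3(BJ)/def2-SVP in the gas phase for the propanoyl member. The whole series covers a range of 2.7 kcal/mol between the lowest and the highest value of the barrier in electronic energy above the reactant at its lowest located minimum at ωB97M-V/def2-TZVP//B3LYP-D3(BJ)/def2-SVP in the gas phase in the series.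

Now take the other quantities one at a time, beginning with the bonds themselves. The bond orders are of Wiberg's kind, in the IAO basis, at B3LYP-D3(BJ)/def2-SVP. How evenly do C3-N9 and C4-N2 change? In rising order of the synchronicity at the transition state: the propanoyl member, 0.81, and the nitro member, 0.84, about the same; the fluoro member, 0.94, and the trimethylsilyl member, 0.95, and the tert-butyl member, 0.99, about the same. Look inside two members. For the propanoyl group on C8, C3-N9 stands at 49% of its change in bond order at the transition state of the propanoyl member, and C4-N2 stands at 33% of its change in bond order. For the nitro group on C8, C3-N9 stands at 46% of its change in bond order at the transition state of the nitro member, and C4-N2 stands at 33% of its change in bond order. And the remaining three members? C3-N9 and C4-N2 are about equally far along at the transition state of the trimethylsilyl member. C4-N2 and C3-N9 are about equally far along at the transition state of the fluoro member, and at the transition state of the tert-butyl member, C4-N2 and C3-N9 are about equally far along.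

Where on the path does each saddle point stand? The transition state of the fluoro member is early, and the transition state of the nitro member is early. The transition state of the trimethylsilyl member is central, the transition state of the propanoyl member is central, and the transition state of the tert-butyl member is central.

Next, a distance. C4 is the ring neighbour of C8, and the bond to watch there is C4-N2. In rising order of the length of C4-N2 at the transition state: the propanoyl member, 1.73 Å, and the nitro member, 1.74 Å, about the same; the trimethylsilyl member, 1.81 Å; the tert-butyl member, 1.85 Å, and the fluoro member, 1.87 Å, about the same. Does that distance go along with the barrier? Among the five members, in two of the four pairs that differ in both, the lower barrier in electronic energy above the reactant at its lowest located minimum at ωB97M-V/def2-TZVP//B3LYP-D3(BJ)/def2-SVP in the gas phase goes with the shorter C4-N2 distance at the transition state, in the other two with the longer: the two do not go one way together; in two further pairs the barrier differs though that distance does not.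

Now the reaction energies. Every member releases the same nitrogen molecule and leaves its own open chain: `C=C(F)C(=C)Cl` for fluoro, `C=C(Cl)C(=C)[N+](=O)[O-]` for nitro, `C=C(Cl)C(=C)C(C)(C)C` for tert-butyl and `C=C(Cl)C(=C)[Si](C)(C)C` for trimethylsilyl, beside the propanoyl chain you have already met. In rising order of the reaction energy in electronic energy between the separate, relaxed molecules of the two sides at ωB97M-V/def2-TZVP//B3LYP-D3(BJ)/def2-SVP in the gas phase: the fluoro member, -40.6 kcal/mol; the nitro member, -37.1 kcal/mol; the tert-butyl member, -36.0 kcal/mol; the propanoyl member, -34.5 kcal/mol, and the trimethylsilyl member, -33.8 kcal/mol, about the same. Does the reaction energy go along with the barrier here? Among the five members, in every pair that differs in both, the lower barrier in electronic energy above the reactant at its lowest located minimum at ωB97M-V/def2-TZVP//B3LYP-D3(BJ)/def2-SVP in the gas phase goes with the lower reaction energy between the separate, relaxed molecules of the two sides; in one further pair the barrier differs though the reaction energy does not.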